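`CCCc1ccc(/[N:6]=[CH:5]/[C:9](C)=[N+:7]=[N-:1])cc1`

Let's begin with the drawing. N6 carries the propylphenyl ring and is double-bonded to C5, which bears one hydrogen. C5 is joined to C9, and C9 holds a methyl group and the diazo unit, whose far end is N1. Here is the step: `CCCc1ccc(/[N:6]=[CH:5]/[C:9](C)=[N+:7]=[N-:1])cc1>>CCCc1ccc(-[n:6]2[cH:5][c:9](C)[n:7][n:1]2)cc1`. As drawn, from left to right, this step is a ring closure of an alpha-diazoimine to a 1,2,3-triazole. What has to change? The product carries a ring of five atoms. N6-N1 forms as the new bond, C5-C9 gains double-bond character, and N6-C5 and C9-N7 each drop to a single bond.

What would you expect from the structures alone? The forecaster reasoned that the imine and the diazo unit were already set up for this closure. It expected the imine to rotate somewhat and C9 to pyramidalize slightly on the way. The forecaster thought that the methyl group on C9 would slow the closure slightly. It reasoned that a high-energy diazo group and an imine would become a triazole ring with a new nitrogen-nitrogen bond. It expected an exothermic step.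

Now let's turn to the calculation. Unless something else is named, an energy here is an electronic energy at ωB97M-V/def2-TZVP on geometries from B3LYP-D3(BJ)/def2-SVP in the gas phase, and a barrier is counted from the minimum at the reactant end of the path. The closure has a barrier of 8.8 kcal/mol in electronic energy above the minimum at the reactant end of the path at ωB97M-V/def2-TZVP//B3LYP-D3(BJ)/def2-SVP in the gas phase. The blind forecast of 14.0 kcal/mol for the barrier in electronic energy above the minimum at the reactant end of the path at ωB97M-V/def2-TZVP//B3LYP-D3(BJ)/def2-SVP in the gas phase was 5.2 kcal/mol too high.

So what happens to that barrier when you change the kind of energy? Include the zero-point term and you find a barrier of 8.6 kcal/mol in electronic energy with zero-point energy above the minimum at the reactant end of the path at ωB97M-V/def2-TZVP//B3LYP-D3(BJ)/def2-SVP in the gas phase. The enthalpy of activation is the enthalpy of the saddle point minus that of the reactant. Next comes a barrier of 8.0 kcal/mol in enthalpy above the minimum at the reactant end of the path at ωB97M-V/def2-TZVP//B3LYP-D3(BJ)/def2-SVP in the gas phase. Then you reach a barrier of 9.5 kcal/mol in free energy (harmonic, 1 atm) above the minimum at the reactant end of the path at ωB97M-V/def2-TZVP//B3LYP-D3(BJ)/def2-SVP in the gas phase. Treat the low modes after Grimme and you have a barrier of 9.3 kcal/mol in free energy (low modes after Grimme, 1 atm) above the minimum at the reactant end of the path at ωB97M-V/def2-TZVP//B3LYP-D3(BJ)/def2-SVP in the gas phase. Change the standard state and the harmonic treatment gives a barrier of 9.5 kcal/mol in free energy (harmonic, 1 M) above the minimum at the reactant end of the path at ωB97M-V/def2-TZVP//B3LYP-D3(BJ)/def2-SVP in the gas phase.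

What if you keep the structures and change the method? Keeping the structures of the saddle point and of the minima on both sides as B3LYP-D3(BJ)/def2-SVP gave them, the barrier in electronic energy above the minimum at the reactant end of the path in the gas phase is 6.6 kcal/mol at B3LYP-D3(BJ)/def2-SVP, 7.0 kcal/mol at B3LYP/6-31G(d), 9.0 kcal/mol at ωB97X-D/6-311+G(d,p), 9.4 kcal/mol at ωB97X-D/def2-TZVP and 8.8 kcal/mol at ωB97M-V/def2-TZVP.

And a continuum solvent? For acetonitrile, going from the gas phase to the SMD (solvation model based on density) continuum model of acetonitrile at B3LYP-D3(BJ)/def2-SVP, in electronic energy, moves the barrier, counted from the minimum at the reactant end of the path, by 0.1 kcal/mol, which counts as about the same. For toluene, going from the gas phase to the SMD (solvation model based on density) continuum model of toluene at B3LYP-D3(BJ)/def2-SVP, in electronic energy, moves the barrier, counted from the minimum at the reactant end of the path, by 0.3 kcal/mol, which counts as about the same.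

Where does the step lead? The closure ends with a reaction energy in electronic energy between the minima at the two ends of the path at ωB97M-V/def2-TZVP//B3LYP-D3(BJ)/def2-SVP in the gas phase that comes to -26.7 kcal/mol. The blind forecast of -30.0 kcal/mol for the reaction energy in electronic energy between the minima at the two ends of the path at ωB97M-V/def2-TZVP//B3LYP-D3(BJ)/def2-SVP in the gas phase was 3.3 kcal/mol too low.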